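Every bond stays put across this step, and start and end share the same drawing: `C1CCN(CC[N:3]1[CH:6]1[CH2:2][CH2:1][N:7]([CH2:5][CH2:8]1)[CH3:4])c1c2nc(-c3cc(c(cc3)F)F)[nH]c2ccn1`. Your question was this: how much energy does the ring carrying the methyl group need to leave its chair? Read the moving part as a walk round that saturated ring: C1-C2-C6-C8-C5-N7, with N7 bonded back to C1. The ring nitrogen N7 holds the methyl group C4, and across the ring C6 holds N3, a nitrogen of the diazepane ring. That diazepane ring leads on to fused aromatic rings bearing a difluorophenyl group, all of it outside the moving part. The motion is a piperidine ring passing out of its chair. The chair is the one in which N3 on C6 is equatorial and C4 on N7 is axial. OrbMol v2 (a neural network potential) yielded both energies and geometries.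

The forecaster looked only at the drawing and the motion and began from the ordinary chair to twist-boat change of a saturated amine ring. The forecaster reasoned that swapping a ring carbon for nitrogen trimmed the torsional cost a little, as N7 carried fewer hydrogens. The key point, in the forecaster's view, was the start: with methyl C4 axial on N7, the chair was already strained by contacts with the axial hydrogens on the C2 and C8 side of the ring. Leaving the chair, the forecaster reasoned, splayed that methyl outward and released part of the strain, which pulled both the barrier and the end point below the values for an equatorial-methyl chair. The forecaster held back from counting the full relief, as the methyl need not reach a fully equatorial-like position in the twist-boat. The forecaster took N3 on C6 to pass from equatorial to roughly pseudo-equatorial at a small gauche penalty, and let the diazepane ring and the distant aromatic system rotate away. The forecaster saw no hydrogen bond or strong polar contact forming in the gas phase, and settled on figures for the barrier and the end point.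

Here is what the calculation found, taking the ring first and N7 after it. A chair lies at the start and a twist-boat at the end. The total pucker of the ring moves from 0.55 Å through 0.54 Å in the transition structure to 0.76 Å. The angle sum at N7 is about 335° in the chair, 340° in the transition structure and about 335° in the twist-boat. Barriers start from the first minimum, in gas-phase electronic energy. The path runs over a saddle point 11.1 kcal/mol above the start. A single initial conformer underlies the barrier. The end lies 5.3 kcal/mol above the start, leaving a barrier of 5.8 kcal/mol for the way back. The potential approximates ωB97M-V with def2-TZVPD. Now set the forecast beside the calculation. On the barrier the forecaster gave 9.0 kcal/mol, which is 2.1 kcal/mol too low. On the end minus the start the forecaster named 4.0 kcal/mol, which is 1.3 kcal/mol too low. A chair with an axial group need not be the lower of the ring's two chairs. The opposite chair lies beyond this step and was not calculated.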